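`C/[CH:1]=[CH:5]/[CH2:8][B-:3](F)(F)[N+:9](C1CC1)=[CH2:7]>>C[C@H:1]([CH2:7][N:9](C1CC1)[B:3](F)F)[CH:5]=[CH2:8]`

`C[N+:9](=[CH2:7])[B-:3](F)(F)[CH2:8]/[CH:5]=[CH:1]/C>>C[N:9]([CH2:7][C@@H:1](C)[CH:5]=[CH2:8])[B:3](F)F`

Read from left to right, both reactions drawn here are of one class: each is a transfer of the allyl group from boron to the imine carbon within the adduct of an allylborane with an imine, over a ring of six, giving an aminoborane.

A single change separates the two structures: N9 carries a cyclopropyl ring in the cyclopropyl member and a methyl group in the methyl member. Everything else is shared. In each reactant N9 bears a formal positive charge and is double-bonded to the methylene carbon C7; it is also bonded to B3, which bears a formal negative charge and two fluorine atoms. B3 holds the allyl chain through its methylene carbon C8, and C8 is joined to C5, which is double-bonded to C1; C1 carries a methyl group of its own in both members. In the same step C1-C7 forms and C8-B3 breaks. C5-C8 rises to a double bond, and C1-C5 and N9-C7 each drop to a single bond. The atoms C1, C5, C8, B3, N9 and C7 make up the ring of six. The changed group sits on N9, a ring atom that neither gains nor loses a bond as drawn, next to C7, which gains one, and next to B3, which loses one. Each product is a neutral aminoborane: N9 is bonded to the changed group, to B3 with its two fluorine atoms and to C7, and C7 is attached to C1, a stereocentre that also bears a methyl group and the terminal vinyl group made of C5 and C8.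

All barriers here come from one level, B3LYP-D3(BJ)/def2-SVP, in the gas phase; one set of geometries, from B3LYP-D3(BJ)/def2-SVP, serves both kinds of energy, and the harmonic frequencies come from there too; a barrier means, for both members, the height above the reactant at its lowest located minimum; a gap is called only where it is larger than 1.0 kcal/mol; the free energies are for 298.15 K, each molecule taken as an ideal gas at 1 atm. The members are compared by their boat transition states, and the chair ones are left out. The cyclopropyl member comes to a barrier of 11.8 kcal/mol in electronic energy, the methyl member to one of 11.5 kcal/mol; with 0.3 kcal/mol between the two, the barriers are too close to call. For the cyclopropyl member the barrier in free energy is 15.5 kcal/mol, for the methyl member it is 13.5 kcal/mol: the two lie 2.0 kcal/mol apart, and the methyl member has the lower barrier. The barriers move by +3.7 kcal/mol for the cyclopropyl member and by +2.0 kcal/mol for the methyl member between electronic energy and free energy; the gap between the two, counted as the methyl member's barrier less the cyclopropyl member's, changes from -0.3 kcal/mol to -2.0 kcal/mol, by 1.7 kcal/mol. With 213 pairs of 158 reactions of this class counted, a single barrier moves by a median of 1.6 kcal/mol, the gap of a pair by a median of 0.3 kcal/mol, signs left aside; eight of ten gaps stay within 0.7 kcal/mol; 136 of the pairs have a gap that is called in electronic energy: in free energy the order is kept in 123 of these, turned round in none and too close to call in 13; this pair is among those counted. For a further pair of this class, what the gap is in electronic energy serves as the estimate in free energy, and eight of ten stay within 0.7 kcal/mol of that; against a gap's 0.3 kcal/mol, a barrier's own median move is 1.6 kcal/mol: twice as much or more; how true the harmonic treatment is lies outside these numbers. This pair's gap moves by 1.7 kcal/mol, beyond the allowance of 0.7 kcal/mol; too close to call in electronic energy, the pair's order is called in free energy: the methyl member has the lower barrier.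

How often such an estimate holds was counted on some computed cases of the class; for further cases it may hold less often.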